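`CCc1ccc[n:5][c:4]1[N:3]=[N+:6]=[N-:1]>>CCc1ccc[n:5]2[c:4]1[n:3][n:6][n:1]2`

`CC(C)(C)c1ccc[n:5][c:4]1[N:3]=[N+:6]=[N-:1]>>CC(C)(C)c1ccc[n:5]2[c:4]1[n:3][n:6][n:1]2`

The pair shown is made of two reactions of a single class: each time, from left to right as drawn, an azide-tetrazole ring closure.

One group separates the two reactions: the ethyl member carries an ethyl group where the tert-butyl member carries a tert-butyl group. On the left-hand side of each stands a pyridine ring with its nitrogen N5 and, on the adjacent ring carbon C4, an open azide chain of N3, N6 and N1, with N1 at its free end; N6 bears a positive formal charge and N1 a negative one. On the right-hand side of each stands a bicyclic molecule with no formal charges. Its five-membered ring, made of four nitrogens and one carbon, shares an edge with the six-membered ring. The new bond of the right-hand side, the same in both members, is N5-N1, and it closes the ring of N5, C4, N3, N6 and N1. C4-N3, single on the left-hand side, rises to a double bond on the right-hand side, and N3-N6 drops from a double to a single bond. None of the bonds of the left-hand side is gone. The changed group is attached, on both sides of each reaction, to the ring carbon bonded to C4. It stands next to an atom whose bonds change.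

Both reaction energies are defined alike: the difference between the reactant and the product, each at its lowest located minimum, with the left-hand side subtracted; only the level changes; the reaction energies stay electronic and in the gas phase; structures are not part of the comparison: reactants and products are those optimised at B3LYP-D3(BJ)/def2-SVP for both levels; lower means further towards the negative; at 1.0 kcal/mol or less apart, two reaction energies are too close to call.

The reaction energies at B3LYP-D3(BJ)/def2-SVP are -0.3 kcal/mol (the ethyl member) and -3.0 kcal/mol (the tert-butyl member); the difference comes to 2.7 kcal/mol, and the lower value belongs to the tert-butyl member.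

At B3LYP-D3(BJ)/def2-TZVP the reaction energy of the ethyl member is -0.4 kcal/mol and that of the tert-butyl member -2.9 kcal/mol: the tert-butyl member is lower in reaction energy by 2.5 kcal/mol.

Subtracting the ethyl member's reaction energy from the tert-butyl member's gives the energy of a formal exchange: the tert-butyl member's reaction forwards, the ethyl member's backwards.

As the level changes, the ethyl member's reaction energy shifts by -0.1 kcal/mol, the tert-butyl member's by +0.1 kcal/mol; that takes the difference from -2.7 kcal/mol to -2.5 kcal/mol: a change of 0.2 kcal/mol.

In this class, where 447 pairs of 391 reactions are counted, 0.1 kcal/mol is the median size of a difference's change, 0.1 kcal/mol that of a reaction energy's shift; in eight pairs out of ten the change is 0.3 kcal/mol or less; ranking is possible at B3LYP-D3(BJ)/def2-SVP for 162 pairs: at B3LYP-D3(BJ)/def2-TZVP the ranking comes out the same in 153, opposite in none, too close to call in 9; this pair was itself counted for the class.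

On a further pair from this class, the difference at B3LYP-D3(BJ)/def2-TZVP can be put equal to the one at B3LYP-D3(BJ)/def2-SVP, a rule that is off by 0.3 kcal/mol or less eight times out of ten; the lower member stays the lower in 153 of 162 pairs that can be ranked; for a single reaction energy the median shift, 0.1 kcal/mol, is not above the 0.1 kcal/mol by which a difference changes; the counts compare one setting with the other and give no verdict on either level.

Carried over unchanged, this pair's difference would be off by 0.2 kcal/mol, within the 0.3 kcal/mol allowed; at B3LYP-D3(BJ)/def2-SVP as at B3LYP-D3(BJ)/def2-TZVP, the lower reaction energy belongs to the tert-butyl member.

How often such an estimate holds was counted on some computed cases of the class; for further cases it may hold less often.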